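For the step `CCC(=O)[C:2]1=[CH:9][CH:7]=[C:4](C)[CH2:6][S:8](=O)(=O)[CH2:5]1>>CCC(=O)[C:2](/[CH:9]=[CH:7]\[C:4](C)=[CH2:6])=[CH2:5].O=[S:8]=O`, which bonds have to change, and how high is its barrier?

The bonds to be broken are C6-S8 and C5-S8, and none has to be made between atoms that are apart in the reactant. As drawn, from left to right, this step is a cheletropic loss of sulfur dioxide from a 2,7-dihydrothiepine 1,1-dioxide to a hexa-1,3,5-triene whose middle double bond is cis along the chain. The reactant is a seven-membered ring of S8, C5, C2, C9, C7, C4 and C6, and S8 carries two oxygens and stands between the methylene carbons C5 and C6. The ring's double bonds are C9-C2 and C4-C7, joined through the single bond C7-C9. C2 bears a propanoyl group and C4 a methyl group. As the ring opens, C2-C5 rises to a double bond, C7-C9 rises to a double bond and C6-C4 rises to a double bond, while C9-C2 drops to a single bond and C4-C7 drops to a single bond. C5 and C6 are now the methylene ends of an open chain, and S8 leaves with its two oxygens as sulfur dioxide.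

Barriers from the reactant at its lowest located minimum, in electronic energy, in the gas phase, on geometries optimised at B3LYP-D3(BJ)/def2-SVP. Between B3LYP-D3(BJ)/def2-SVP and B3LYP-D3(BJ)/def2-TZVP this step's barrier moves by +4.2 kcal/mol: from 23.3 kcal/mol to 27.5 kcal/mol. For that change the class's median is +4.9 kcal/mol over 109 steps computed alike; eight of ten lie between +4.3 kcal/mol and +5.3 kcal/mol; this step lies under the lower end of that span. The barrier at B3LYP-D3(BJ)/def2-TZVP of a next step computed alike is estimated by its barrier at B3LYP-D3(BJ)/def2-SVP with the class's median added, give or take 0.6 kcal/mol: eight of ten or more of the counted steps lay inside. This step's own barriers, 23.3 kcal/mol at B3LYP-D3(BJ)/def2-SVP and 27.5 kcal/mol at B3LYP-D3(BJ)/def2-TZVP, differ by 4.2 kcal/mol; once the median is added the distance is 0.7 kcal/mol (the sum: 28.2 kcal/mol): outside the allowance. This step is one of the 109 steps counted. This step's barrier is better taken from ωB97M-V/def2-TZVP, which on the same geometries gives 38.6 kcal/mol.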